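The bonds that have to be made and broken are named by the atom labels of the reaction as drawn: `C/[CH:8]=[NH+:5]\[C-:7](N)O.C[CH2:6]C>>C[CH2:8][NH:5][C:7](N)(O)[CH:6](C)C`. The bonds that change in this step: a carbon-carbon bond forms, a carbon-hydrogen bond forms, a carbon-hydrogen bond breaks and a carbon-nitrogen double bond becomes a single bond; the members of its class, steps that start from two molecules, drawn from a public data set and recomputed here, share this pattern. For the class it counts which bonds change and which of them share an atom, nothing else in the molecules; no member has more than 10 non-hydrogen atoms. One molecule is an open chain: a methyl group stands on C8, C8 is joined by a double bond to N5, and N5 is joined by a single bond to C7. C8 bears one hydrogen. N5 bears one hydrogen and a formal positive charge. C7 bears a formal negative charge, an amino group and a hydroxyl group, and it carries no hydrogen. The two formal charges stand on neighbouring atoms, and the molecule as drawn is neutral overall. The other molecule is propane. Its reacting atom is the central carbon C6, which bears two methyl groups and two hydrogens, one of them H6. The new C7-C6 bond joins the two molecules. In the same step the C6-H6 bond breaks and the C8-H6 bond forms, which places a hydrogen from the central carbon of propane on C8. In the product, C7 is a neutral carbon with four single bonds, to N5, to C6, to the amino group and to the hydroxyl group. C8 is now a methylene carbon, so N5 carries an ethyl group, and C6 bears one hydrogen. The two barriers told here count from the separated molecules; in this class two molecules meet at the saddle point; all at B3LYP-D3(BJ)/def2-SVP, geometries and harmonic frequencies too, as ideal gases at 298.15 K and 1 atm each. A Gibbs free energy of activation adds to the electronic barrier the changes in zero-point energy, thermal enthalpy and, times minus the temperature, entropy. +10.0 kcal/mol: that is the correction of this step, whose barrier is 22.3 kcal/mol in electronic energy and 32.3 kcal/mol in free energy. Taken alone the entropy term amounts to +12.5 kcal/mol; joining two freely moving molecules into one unit at the saddle point trades translation and rotation for vibration. Four in five of 64 counted steps of the class show a correction from +8.0 kcal/mol to +11.4 kcal/mol, median +9.7 kcal/mol; this step's correction lies inside that range. With only the electronic barrier of a further step in hand: add 9.7 kcal/mol, keep 1.7 kcal/mol as margin; at least four of five counted steps lay inside. 22.3 kcal/mol plus 9.7 kcal/mol makes 32.0 kcal/mol; computed: 32.3 kcal/mol; the gap, 0.3 kcal/mol, lies inside the margin.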